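I start with what is drawn in `C[N:4]1C[C:9](O)=[C:8](O)[C:1]1=[O:7]`. N4 carries a methyl group and sits in a five-membered ring. On one side it is bonded to the carbonyl carbon C1, which holds O7. On the other side it is bonded to a methylene carbon, and that carbon is joined to C9. C9 and C8 share a double bond, and each carries a hydroxyl group. C8 is joined to C1, which completes the ring.

Now the product, `C[N:4]1C[C:9]1(O)[C:8](O)=[C:1]=[O:7]`. N4 is bonded to C9 here, and N4, the methylene carbon and C9 make a three-membered ring. So N4-C9 forms. C1 has let go of nitrogen, so N4-C1 breaks. C8-C9 drops to a single bond. C1-C8 rises to a double bond. C1 now stands between two double bonds, one to C8 and one to O7, at the end of an open chain.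

I count the reacting atoms at the saddle point. N4, C1, C8 and C9 form a ring of four atoms there. Nitrogen passes from one corner of that ring to the opposite corner.

What is open? How high is the climb? How does the product end compare with the reactant end? And how does the barrier move when the level changes while the geometries stay?

I need a convention for the energies, and here it is: barriers are counted from the minimum at the reactant end of the path; unless something else is named they are given in electronic energy, in the gas phase, at B3LYP-D3(BJ)/def2-SVP.

For the step at the geometry's own level the calculation gives a barrier of 81.5 kcal/mol in electronic energy above the minimum at the reactant end of the path at B3LYP-D3(BJ)/def2-SVP in the gas phase. For the product end it gives a reaction energy of 65.4 kcal/mol in electronic energy between the minima at the two ends of the path at B3LYP-D3(BJ)/def2-SVP in the gas phase.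

Next I take the same functional with the dispersion term left out. The calculation gives a barrier of 81.7 kcal/mol in electronic energy above the minimum at the reactant end of the path at B3LYP/def2-SVP//B3LYP-D3(BJ)/def2-SVP in the gas phase. As for the shift, going from B3LYP-D3(BJ)/def2-SVP to B3LYP/def2-SVP//B3LYP-D3(BJ)/def2-SVP, in electronic energy in the gas phase, moves the barrier, counted from the minimum at the reactant end of the path, by 0.2 kcal/mol, which counts as about the same. The two ends of the path are separated by a reaction energy of 64.8 kcal/mol in electronic energy between the minima at the two ends of the path at B3LYP/def2-SVP//B3LYP-D3(BJ)/def2-SVP in the gas phase.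

Then another functional, with another basis set. The calculation gives a barrier of 81.0 kcal/mol in electronic energy above the minimum at the reactant end of the path at M06-2X/def2-TZVP//B3LYP-D3(BJ)/def2-SVP in the gas phase. Here going from B3LYP-D3(BJ)/def2-SVP to M06-2X/def2-TZVP//B3LYP-D3(BJ)/def2-SVP, in electronic energy in the gas phase, moves the barrier, counted from the minimum at the reactant end of the path, by 0.5 kcal/mol, which counts as about the same. The product end comes with a reaction energy of 60.0 kcal/mol in electronic energy between the minima at the two ends of the path at M06-2X/def2-TZVP//B3LYP-D3(BJ)/def2-SVP in the gas phase.

One functional remains. The calculation gives a barrier of 80.4 kcal/mol in electronic energy above the minimum at the reactant end of the path at ωB97M-V/def2-TZVP//B3LYP-D3(BJ)/def2-SVP in the gas phase. For the two ends it gives a reaction energy of 61.7 kcal/mol in electronic energy between the minima at the two ends of the path at ωB97M-V/def2-TZVP//B3LYP-D3(BJ)/def2-SVP in the gas phase. As for the shift, going from B3LYP-D3(BJ)/def2-SVP to ωB97M-V/def2-TZVP//B3LYP-D3(BJ)/def2-SVP, in electronic energy in the gas phase, lowers the barrier, counted from the minimum at the reactant end of the path, by 1.2 kcal/mol.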